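Every bond stays in place on both sides of this step, and the start and the end are drawn alike: `c1(ccc(c(c1)-c1c[cH:6][n:2]2[c:4](-[c:7]3[c:3]([F:5])ccc[c:8]3[F:9])[n:1]nc2c1)C)C(=O)NC1CC1`. You asked what it costs the fluorinated ring to go round, and all the numbers below have a single origin. The neural network potential OrbMol v2 provided both energies and geometries. Begin by finding the moving part, the single bond C4-C7, and hold the fused pair of rings still in your mind while the fluorinated ring spins about it. What happens here is the passage of two linked aromatic rings through a common plane. C4 belongs to the ring that holds N1 and N2, and N2 is shared with the neighbouring ring, whose carbon next to N2 carries H6. That neighbouring ring also carries a benzene ring with a methyl group beside the link and a cyclopropyl amide further round, and these groups ride along as bystanders. C7 belongs to the fluorinated benzene ring. Of the four atoms beside the axis, N2 belongs to a fused ring, N1 is bare, C3 bears a fluorine and C8 bears a fluorine.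

The drawing leaves several things open. How far apart do the ring planes stand at rest, and how far must they swing? Which atoms must slide past each other when the rings come into line, and how near do they get? Do the bond C4-C7 and the angle at C4 give way at the top? How tall is the climb, and does the far side end level with the start?

Take the shape in order. Before the turn the angle between the two ring planes is about 55°, at the saddle point 0°, after the turn about 55°. At the transition state the torsion angle N2-C4-C7-C3 comes to 180°. In the flat form N2 lines up with C8, and N1 with C3. Now read the contacts along each edge. Where N2 passes C8, the nearest approach is H6···F9 at 1.89 Å, and where N1 passes C3, N1···F5 closes to 2.53 Å at the transition state. Then turn to the frame that joins the rings. At the transition state the angle N2-C4-C7 comes to 132°; it is 124° before the turn and 124° after the turn. At the saddle point C4-C7 stands at 1.48 Å; it is 1.47 Å before the turn and 1.47 Å after the turn. Behind all these geometries stands a reference method. The potential was trained to match ωB97M-V with def2-TZVPD.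

Now for the energies. The zero is the starting form, in gas-phase electronic energy. Going from the start to the saddle point, the molecule has to climb a 9.6 kcal/mol barrier. One starting conformer lies behind the barrier. The end lies at 0.3 kcal/mol against the start, which counts as level. A turn in the opposite sense is equivalent in the drawing, as one ring is symmetric about the axis, and was not computed.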